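`CC[N+:9](=[CH2:3])[O-:6].CC(=O)[N:5]=[C:4]=S`

We begin with the ring of five atoms in which the bonds change: C3, N9 and O6 belong to one partner, C4 and N5 to the other. On the board, with these labels, the step stands as `CC[N+:9](=[CH2:3])[O-:6].CC(=O)[N:5]=[C:4]=S>>CC[N:9]1[CH2:3][C:4](=S)[N:5](C(C)=O)[O:6]1`. As drawn, from left to right, this step is a 1,3-dipolar cycloaddition of a nitrone to an isothiocyanate. This way round at the carbon-nitrogen double bond is one of several ways in which these two partners could add: at either double bond of the isothiocyanate group, and either way round at each; calculation alone does not settle which way such partners take in an experiment.

Let us take the partners atom by atom. N9 carries the ethyl group and a formal positive charge; it is doubly bonded to C3, a methylene end, and singly bonded to O6, which carries a formal negative charge. In the other partner, N5 bears the acetyl group and is doubly bonded to C4, and C4 is doubly bonded to sulfur. Two bonds form as drawn, C3-C4 and O6-N5. On the right of the arrow, C3-N9 drops to a single bond, and C4-N5 drops to a single bond too. The drawn ring runs N9, C3, C4, N5, O6 and back to N9. C4 keeps its double bond to sulfur, N5 keeps the acetyl group, and N9 keeps the ethyl group.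

Now we walk the path from the reactant end and put our questions as we reach them. We need our terms on the board. Here the level is B3LYP-D3(BJ)/def2-SVP in the gas phase, energies are told in electronic energy and a barrier is measured from the complex of the two partners, save where something else is named. For the bonds, by bond order is meant the Wiberg bond order in the IAO basis.

Our eye goes to the two new bonds, C3-C4 on one side of the ring and O6-N5 on the other: 25% of the way along the stretch of the path in which the bonds change, the electronic energy at B3LYP-D3(BJ)/def2-SVP in the gas phase lies 25.3 kcal/mol above the complex of the two partners; C3-C4 measures 2.05 Å (bond order 0.36), O6-N5 measures 2.53 Å (0.06).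

Do these two bonds change together, or one after the other? Along the path O6-N5 lags behind C3-C4. In the calculation, C3-C4 reaches half of its change at 30% of the stretch of the path in which the bonds change, and O6-N5 reaches half of its change at 76% of that stretch. Along the path the bonds change in one stage.

Where on this stretch does the transition state lie? 72% of the stretch of the path in which the bonds change lies before the transition state. How high does it stand? The climb comes out as a 29.6 kcal/mol barrier above the complex of the two partners, in electronic energy at B3LYP-D3(BJ)/def2-SVP in the gas phase. Right beside it stands a 33.5 kcal/mol barrier above the complex of the two partners, in electronic energy at ωB97M-V/def2-TZVP//B3LYP-D3(BJ)/def2-SVP in the gas phase.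

Which of the two, C3-C4 or O6-N5, has come further at the transition state? At the transition state, C3-C4 is further along than O6-N5. And how far have C3-C4 and O6-N5 come in bond order there? At the transition state the two forming bonds stand, on average, at 66% of their change in bond order; under 40% counts as early and over 60% as late, so it is late; the per cent of the stretch measures something else, the place on the way.

We go on along the path and look once again at C3-C4 and O6-N5: 99% of the way along the stretch of the path in which the bonds change, the electronic energy at B3LYP-D3(BJ)/def2-SVP in the gas phase lies 24.6 kcal/mol above the complex of the two partners; C3-C4 measures 1.54 Å (bond order 0.95), O6-N5 measures 1.57 Å (0.82).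

The path goes on beyond the point at 99% of that stretch: the energy there is still 2.7 kcal/mol above the minimum at the product end of the path. The calculation gives a 21.9 kcal/mol reaction energy between the minima at the two ends of the path, in electronic energy at B3LYP-D3(BJ)/def2-SVP in the gas phase.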